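A: The forecaster had the structures, the bonds that change, the level, the medium and the question in front of it. It had no number of the calculation, neither an energy nor a length. The step as drawn is `COC[SiH2:8][O:3]/[CH:9]=[CH:1]\[C:5](C)=[O:7]>>COC[SiH2:8][O:7]/[C:5](C)=[CH:1]\[CH:9]=[O:3]`.

B: What kind of step is that?

A: As drawn, from left to right, this step is a 1,5-shift of a silyl group between the two oxygens of a silyl enol ether of a 1,3-dicarbonyl compound.

B: Walk me through the atoms.

A: On the left Si8 stands on O3, and O3 is joined to C9. C9 is double-bonded to C1, C1 is joined to C5, and C5 carries a methyl group and the carbonyl oxygen O7. Silicon keeps its methoxymethyl group on both sides. O7-Si8 forms and O3-Si8 breaks. In the same step, C9-O3 and C5-C1 rise to double bonds, while O7-C5 and C1-C9 drop to single bonds.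

B: What did the forecaster make of a silicon passing between two oxygens?

A: The forecaster pictured silicon briefly pentacoordinate and partially bound to both oxygens. It reasoned that silicon would tolerate such an arrangement well. It assumed that the conjugated backbone would hold the two oxygens at a convenient distance. The forecaster concluded that both points should ease the barrier.

B: And the shape of the transition state?

A: The forecaster judged that the two sides should lie close in energy. It reasoned that the ketone kept on the left and the more substituted enol double bond on the right should roughly cancel. It expected the transition state to stand near the middle of the path. It expected both silicon-oxygen contacts to be stretched beyond a normal single bond and alike in size. It guessed that a slight climb from left to right should leave the breaking contact marginally longer than the forming one.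

B: Then the lengths. Where do the contacts start and end?

A: The path opens with an O3-Si8 distance of 1.73 Å at the reactant end of the path and ends with an O7-Si8 distance of 1.73 Å at the product end of the path.

B: And at the saddle point?

A: The optimised transition state has an O7-Si8 distance of 1.93 Å at the transition state. The forecast of 1.88 Å for O7-Si8 was 0.05 Å too short, which counts as a hit. The contact on the other side comes out with an O3-Si8 distance of 1.90 Å. The forecast of 1.92 Å for O3-Si8 was 0.02 Å too long, which counts as a hit. Side by side, O7-Si8 at the transition state, 1.93 Å, and O3-Si8, 1.90 Å, are about the same.

B: How high is the climb to that point?

A: For the energies, the level is PBE0-D3(BJ)/def2-TZVP//B3LYP-D3(BJ)/def2-SVP in the gas phase and the energies are given in enthalpy, unless something else is named; a barrier is counted from the reactant at its lowest located minimum. Across the step the calculation has a 0.6 kcal/mol reaction energy in enthalpy between the separate, relaxed molecules of the two sides at PBE0-D3(BJ)/def2-TZVP//B3LYP-D3(BJ)/def2-SVP in the gas phase. The path has a single stage. On the geometries optimised at B3LYP-D3(BJ)/def2-SVP, the saddle point's and those of the minima on both sides, the barrier in enthalpy above the reactant at its lowest located minimum in the gas phase comes to 6.6 kcal/mol at B3LYP-D3(BJ)/def2-SVP, 5.9 kcal/mol at B3LYP-D3(BJ)/6-31G(d), 9.0 kcal/mol at M06-2X/6-311+G(d,p), 6.9 kcal/mol at M06-2X/6-31G(d) and 5.7 kcal/mol at PBE0-D3(BJ)/def2-TZVP. The blind forecast of 20.0 kcal/mol for the barrier in enthalpy above the reactant at its lowest located minimum at PBE0-D3(BJ)/def2-TZVP//B3LYP-D3(BJ)/def2-SVP in the gas phase was 14.3 kcal/mol too high.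

B: Does a surrounding medium move that barrier?

A: Going from the gas phase to the SMD (solvation model based on density) continuum model of acetonitrile at B3LYP-D3(BJ)/def2-SVP, in electronic energy, lowers the barrier, counted from the reactant at its lowest located minimum, by 1.5 kcal/mol. Going from the gas phase to the SMD (solvation model based on density) continuum model of toluene at B3LYP-D3(BJ)/def2-SVP, in electronic energy, moves the barrier, counted from the reactant at its lowest located minimum, by 0.6 kcal/mol, which counts as about the same.

B: Now the bonds themselves. How far has each come at the transition state?

A: The charges are IAO charges and the bond orders are of Wiberg's kind, in the IAO basis, at B3LYP-D3(BJ)/def2-SVP. The two contacts to silicon show a bond order of 0.45 for O7-Si8 at the transition state and a bond order of 0.48 for O3-Si8. Along the carbon chain stand a bond order of 1.32 for C5-C1 and a bond order of 1.41 for C1-C9. The carbon-oxygen bonds show a bond order of 1.41 for C9-O3 and a bond order of 1.42 for O7-C5.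

B: Does the charge on the atoms around silicon shift?

A: Side by side stand Si8 with a charge of 0.96 e at the reactant end of the path and Si8 with a charge of 0.97 e at the transition state. For the oxygen leaving silicon the pair is O3 with a charge of -0.51 e at the reactant end of the path and O3 with a charge of -0.45 e at the transition state. For the oxygen arriving at silicon the pair is O7 with a charge of -0.45 e at the reactant end of the path and O7 with a charge of -0.47 e at the transition state.

B: And the place of the transition state along the path?

A: O7-Si8 stands at 59% of its change in bond order, and O3-Si8 stands at 37% of its change in bond order. The two forming and breaking bonds have made 48% of their change in bond order on average, beside a synchronicity of 0.78 at the transition state. The blind forecast that the transition state would be central holds: this is a central transition state.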